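`C[Si](C)(C)[C:1]#[N+:5][O-:3].C[C:8]#[CH:7]>>C[Si](C)(C)[c:1]1[n:5][o:3][c:8](C)[cH:7]1`

`Fc1ccc([C:1]#[N+:5][O-:3])cc1.C[C:8]#[CH:7]>>C[c:8]1[o:3][n:5][c:1](-c2ccc(F)cc2)[cH:7]1`

Each of the two reactions drawn here, read from left to right, is a 1,3-dipolar cycloaddition of a nitrile oxide to an alkyne.

The single change between the two structures is the group on C1: a trimethylsilyl group, bonded through silicon, in the trimethylsilyl member, and a 4-fluorophenyl group, bonded through a ring carbon, in the 4-fluorophenyl member. The fluorine of that ring stands on the carbon opposite the one bonded to C1. In both members the remainder of the molecule is a nitrile oxide unit, with C1 triply bonded to N5 and N5 singly bonded to O3; N5 bears a positive formal charge and O3 a negative one. The partner in both is propyne, whose triple bond C7-C8 has a hydrogen on C7 and a methyl group on C8. Two bonds form, C1-C7 and O3-C8, and as drawn no bond breaks. C1-N5 drops to a double bond, and C7-C8 drops to a double bond as well. The changed group stands directly on a reacting atom: C1 is an end of the nitrile oxide unit and acquires the new bond C1-C7, while its bond to the group stays. Each product is an isoxazole, a five-membered ring running C1, N5, O3, C8, C7, with the methyl group on C8 and a hydrogen on C7.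

A gap is called only where it is larger than 1.0 kcal/mol; for either member a barrier is the height above the separated molecules; both kinds of energy are asked on one set of geometries, optimised at B3LYP-D3(BJ)/def2-SVP, with the harmonic frequencies from there; the barriers are told at B3LYP-D3(BJ)/def2-SVP, in the gas phase, all of them; a free energy here means 298.15 K and an ideal gas at 1 atm for every molecule; the free energy, unlike the electronic energy, counts that two separate molecules give up free motion to reach one saddle point.

In electronic energy one finds a barrier of 15.8 kcal/mol for the trimethylsilyl member and of 10.6 kcal/mol for the 4-fluorophenyl member, a gap of 5.2 kcal/mol with the 4-fluorophenyl member as the lower.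

For the trimethylsilyl member the barrier in free energy is 26.2 kcal/mol, for the 4-fluorophenyl member it is 21.8 kcal/mol: the 4-fluorophenyl member has the lower one, by 4.4 kcal/mol.

The barriers move by +10.4 kcal/mol for the trimethylsilyl member and by +11.2 kcal/mol for the 4-fluorophenyl member between electronic energy and free energy; taken as the 4-fluorophenyl member's barrier less the trimethylsilyl member's, the gap is -5.2 kcal/mol in electronic energy and -4.4 kcal/mol in free energy, a move of 0.8 kcal/mol.

Taking the counted pairs of the class together, 101 pairs of 82 reactions, by size, the median move is 12.2 kcal/mol for a barrier and 0.7 kcal/mol for a gap, and eight gaps of ten move by 1.2 kcal/mol or less; where the gap is called in electronic energy, in 51 pairs, the order holds in free energy in 39, turns in none and is too close to call in 12; this pair is among those counted.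

Where a further pair of the class comes in, the gap in free energy is usually found within 1.2 kcal/mol of the gap in electronic energy; a barrier by itself moves by 12.2 kcal/mol in the median, at least twice as far as a gap (0.7 kcal/mol); what is counted is how the change of the kind of energy carries through a pair, not the error of the harmonic treatment.

Here the gap moves by 0.8 kcal/mol and so lies within the 1.2 kcal/mol that eight of ten keep; and the order stands: the lower barrier is the 4-fluorophenyl member's in electronic energy and in free energy.

How often such an estimate holds was counted on some computed cases of the class; for further cases it may hold less often.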